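Which groups sit at the reacting atoms? The first molecule, `COC(=O)[c:8]1c(=O)o[cH:6][cH:7][cH:3]1`, is a six-membered ring of five carbons and one oxygen, with a ring carbonyl group beside that oxygen. A methyl ester group stands on C8, which is also bonded to the ring carbonyl carbon. C6 carries a hydrogen and is bonded to the ring oxygen. The second molecule, `FC(F)(F)[CH:1]=[CH2:9]`, is an alkene: C1 carries a trifluoromethyl group and a hydrogen, and C9 is a methylene end.

What do the two molecules become? They become the single molecule `COC(=O)[C@:8]12C(=O)O[C@H:6]([CH:7]=[CH:3]1)[C@@H:1](C(F)(F)F)[CH2:9]2`.

As drawn, from left to right, this step is a Diels-Alder reaction of a 2-pyrone with an alkene.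

Which bonds are new on the product side? C8-C9 forms, joining the methylene end to the carbon with the ester group. C6-C1 forms, joining the carbon with the trifluoromethyl group to the ring carbon beside the oxygen.

Which double bonds are gone? C8-C3 drops to a single bond, C7-C6 drops to a single bond, and C9-C1 drops to a single bond. C3-C7 rises to a double bond.

What stands at the reacting atoms in the product? C8 has four carbon neighbours: the ester carbon, the ring carbonyl carbon, C3 and C9. C6 has the ring oxygen, C7, C1 and a hydrogen. C1 has the trifluoromethyl group, C6, C9 and a hydrogen. C9 has C8, C1 and two hydrogens.

What frame do these bonds make? C8 and C6 are joined by three bridges of two atoms each: the ring carbonyl carbon with the ring oxygen, C3 with C7, and C9 with C1.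

One set of geometries, optimised at B3LYP-D3(BJ)/def2-SVP, serves both levels; reaction energies are differences between the separate, relaxed molecules of the two sides; electronic energies in the gas phase are used throughout. This step's reaction energy is -28.7 kcal/mol at M06-2X/def2-TZVP and -32.6 kcal/mol at ωB97M-V/def2-TZVP; that is a shift of -3.9 kcal/mol. In this class, with 317 steps counted, the median shift is -4.1 kcal/mol, with eight of ten between -4.7 kcal/mol and -3.5 kcal/mol; this step is among those counted and lies inside that span. As to a further step of the class, the class's rule gives that step's reaction energy at ωB97M-V/def2-TZVP as the one at M06-2X/def2-TZVP less 4.1 kcal/mol, with a margin of 0.6 kcal/mol (how far that span reaches from its median); the margin is on the shift between the two levels alone, not on how accurate either level is. Applied to this step, the rule turns -28.7 kcal/mol into -32.8 kcal/mol (less 4.1 kcal/mol); at ωB97M-V/def2-TZVP the calculation gives -32.6 kcal/mol; the two values lie 0.2 kcal/mol apart, inside the margin.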